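Two reactants on the left, one product on the right: `c1cc(F)ccc1CNc1ccc([CH:10]=[O:2])nc1.C1[N:11]([C@H]([C:5](=O)[OH:1])CC1)[C:8]1CCCC[CH:7]=1>>C1/[N+:11]([C@H]([C:5](=O)[O-:1])CC1)=[C:8]1/CCCC[C@H:7]1[C@H:10]([OH:2])c1ncc(NCc2ccc(cc2)F)cc1`. The forecaster thought that the acid group of the proline unit was the crucial feature. The drawing shows an addition of a proline enamine to an aldehyde.

I read the drawing next. C10 is the aldehyde carbon of the substrate, and O2 is its oxygen. C7 is the enamine carbon, bonded to C8, and C8 is bonded to N11. H1 sits on O1 of the acid group. Two bonds form: C10-C7 and O2-H1. One breaks: H1-O1. In the product N11 carries the plus charge and O1 the minus charge.

Now I take the forecaster's argument step by step. The forecaster reasoned that C7 would attack C10 while H1 moved over to O2. It reasoned that an alkoxide could not develop in the gas phase without the proton. The forecaster concluded that the proton transfer should accompany the new carbon-carbon bond. It pictured one cyclic transition state for both changes. The forecaster argued that the alkoxide would be more basic than the carboxylate and would pull the proton across. It also reasoned that O2 would carry only part of that alkoxide character while C10-C7 stayed long. The forecaster judged that H1 should be shared by O1 and O2 and lie slightly closer to O1. Both distances should be stretched past a normal hydroxyl bond.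

The barrier comes next. The forecaster reasoned that the ring nitrogen beside the aldehyde would activate the carbonyl group. It thought that the amino substituent would temper that activation. The forecaster assumed that the acid would bind O2 in the reference state, and it expected this to pre-activate the carbonyl group. It expected the tight cyclic transition state to cost some of that stabilisation. It also expected the loss of low-frequency motion to add to the electronic barrier on the free energy scale.

I leave the forecast there and turn to the calculation. The source of both geometries and energies is OrbMol v2, which is a neural network potential. Counting starts at the complex of both partners, with gas-phase free energy (Grimme's treatment of low modes, at 298 K and 1 atm).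

Energies come first. I note a 5.9 kcal/mol reaction energy between the path's two minima. The step has a barrier of 15.6 kcal/mol. The blind forecast of 13.5 kcal/mol for the barrier lies 2.1 kcal/mol under the calculated value. Only one starting arrangement and conformer of the partners was followed.

Now the bonds. GFN2-xTB supplied the Wiberg bond orders. The carbon framework comes first, with C10-C7 at 1.92 Å at the saddle point and C10-C7 measuring 1.59 Å at the path's end. At the transition state I read C10-C7 with a bond order of 0.49 in the transition state, beside C8-C7 with a bond order of 1.28. On the nitrogen side there is N11-C8 with a bond order of 1.41. The aldehyde oxygen shows O2-C10 with a bond order of 1.33, and the acid group shows O1-C5 with a bond order of 1.28.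

I turn to the proton. The saddle point has O2-H1 with a bond order of 0.31 and H1-O1 with a bond order of 0.52. For the new hydroxyl bond I set two pictures side by side: O2-H1 measuring 0.99 Å in the path's last minimum, and next to it O2-H1 measuring 1.31 Å in the transition state. The guess of 1.24 Å for O2-H1 is 0.07 Å shorter than the calculated value. The acid side gets the same treatment: H1-O1 measuring 0.98 Å at the reactant end, and next to it H1-O1 measuring 1.12 Å at the saddle. The forecast of 1.20 Å for H1-O1 is 0.08 Å longer than the calculated value. The potential imitates ωB97M-V in def2-TZVPD. A correction fitted to DFT on similar steps lowered the energy of the saddle point by three tenths of a kcal/mol.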